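What can be read off before any energy is asked for? The diene `[CH2:7]=[CH:3]/[CH:4]=[CH:8]/C(F)(F)F` has two ends: C8 carries the trifluoromethyl group and C7 is a methylene end. The aldehyde `[O:1]=[CH:5]c1ccccc1Cl` carries a 2-chlorophenyl group on its carbonyl carbon C5, which is double-bonded to O1. The reaction as drawn is `FC(F)(F)/[CH:8]=[CH:4]/[CH:3]=[CH2:7].Clc1ccccc1[CH:5]=[O:1]>>FC(F)(F)[C@@H:8]1[CH:4]=[CH:3][CH2:7][C@@H:5](c2ccccc2Cl)[O:1]1`. Two new bonds close the ring: C7-C5 and C8-O1.

What has been changed, and how near the reacting atoms? The second member uses `N#Cc1cccc([CH:5]=[O:1])c1`, with a 3-cyanophenyl group on C5. The varied group therefore stands on an atom that gains a bond. The chlorine sits ortho to the ring carbon bearing C5, and the cyano group sits meta to it.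

What might that do to the barrier? The forecaster reasoned that the barrier would depend on how electrophilic the carbonyl carbon is. It thought that the meta cyano group would pull density out of the ring and the carbonyl. It expected the ortho chlorine to withdraw density and to give some back. The forecaster expected the 3-cyanophenyl member to have the lower barrier. It reasoned that the gap would be limited, on the mistaken premise that the aryl group stands one atom removed from the reacting carbon; the group is in fact bonded directly to C5.

The setting, unless another is named: electronic energy, ωB97M-V/def2-TZVP//B3LYP-D3(BJ)/def2-SVP, the gas phase, with a barrier measured from the separated molecules. Each member's transition state is the exo one; the endo paths are not compared here. First, the direction. The blind forecast that the 3-cyanophenyl member would have the lower barrier does not hold: the barrier in electronic energy above the separated molecules at ωB97M-V/def2-TZVP//B3LYP-D3(BJ)/def2-SVP in the gas phase for the 3-cyanophenyl member, 27.8 kcal/mol, is higher than that for the 2-chlorophenyl member, 26.5 kcal/mol. Then the gap itself: the barrier in electronic energy above the separated molecules at ωB97M-V/def2-TZVP//B3LYP-D3(BJ)/def2-SVP in the gas phase of the 3-cyanophenyl member lies 1.3 kcal/mol above that of the 2-chlorophenyl member. The blind forecast of 1.5 kcal/mol for the gap by which the 3-cyanophenyl member would lie below the other, both barriers taken in electronic energy above the separated molecules at ωB97M-V/def2-TZVP//B3LYP-D3(BJ)/def2-SVP in the gas phase, came out 2.8 kcal/mol too large.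

A barrier alone leaves the bonds unexamined. The change stands on C5, so the bond to ask about is C7-C5, and beside it C8-O1. Does either stand at a different stage in either member? The bond orders are of Wiberg's kind, in the IAO basis, at B3LYP-D3(BJ)/def2-SVP. At the transition state of the 2-chlorophenyl member, C8-O1 and C7-C5 are about equally far along. Now the other aldehyde. At the transition state of the 3-cyanophenyl member, C7-C5 and C8-O1 are about equally far along.

And the distances, set side by side? The two members are about the same in the C7-C5 distance, the C8-O1 distance, the mean share of their change in bond order that the two forming bonds have made and the synchronicity, all at the transition state. Where on the path does the saddle point stand? The transition state is central in both members.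

Where does the step end? The reaction energy in electronic energy between the separate, relaxed molecules of the two sides at ωB97M-V/def2-TZVP//B3LYP-D3(BJ)/def2-SVP in the gas phase for the 3-cyanophenyl member, -25.7 kcal/mol, is higher than that for the 2-chlorophenyl member, -26.9 kcal/mol.

A last question: how far does the gap hang on the method? The barrier in electronic energy above the separated molecules at B3LYP-D3(BJ)/def2-SVP in the gas phase for the 2-chlorophenyl member, 20.4 kcal/mol, is lower than that for the 3-cyanophenyl member, 21.8 kcal/mol.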